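`C[C:6](C)=[S+:7][O-:4].CO/[CH:5]=[CH:8]/C=O`

Two methyl groups sit on C6 of `C[C:6](C)=[S+:7][O-:4]`, while `CO/[CH:5]=[CH:8]/C=O` has a methoxy group on C5 and a formyl group on C8, and the step as drawn is `C[C:6](C)=[S+:7][O-:4].CO/[CH:5]=[CH:8]/C=O>>CO[C@@H:5]1[C:6](C)(C)[S:7][O:4][C@H:8]1C=O`. As drawn, from left to right, this step is a 1,3-dipolar cycloaddition of a sulfine (a thiocarbonyl oxide) to an alkene. In the sulfine, C6 is doubly bonded to S7, which bears a formal positive charge and a single bond to O4, and O4 bears a formal negative charge. The alkene is an open chain with its methoxy and formyl groups trans across the C5-C8 double bond and one hydrogen on each of these two carbons. The right side holds one molecule, `CO[C@@H:5]1[C:6](C)(C)[S:7][O:4][C@H:8]1C=O`, free of formal charges, with a five-membered ring that runs through C5, C6, S7, O4 and C8 and back to C5. Two bonds form: C6-C5 joins the carbon bearing the two methyl groups to the carbon bearing the methoxy group, and O4-C8 joins the sulfine oxygen to the carbon bearing the formyl group. C6-S7 drops to a single bond. C5-C8 drops to a single bond. S7 in the ring has two single bonds, one to C6 and one to O4. C5 and C8 are drawn as stereocentres in the product. Electronic energies in the gas phase are used throughout; only the level of the energy changes: the geometries are those of B3LYP-D3(BJ)/def2-SVP; by reaction energy is meant the difference between the separate, relaxed molecules of the two sides. For this step the calculation gives a reaction energy of -18.5 kcal/mol at B3LYP/def2-SVP and of -27.5 kcal/mol at B3LYP-D3(BJ)/def2-SVP; the shift is -9.0 kcal/mol. Within the class, over 512 counted steps, the shift has a median of -9.6 kcal/mol, eight of ten from -11.6 kcal/mol to -7.4 kcal/mol; this step is among those counted and lies inside that span. For a further step of this class, its reaction energy at B3LYP/def2-SVP less 9.6 kcal/mol stands for the one at B3LYP-D3(BJ)/def2-SVP, give or take 2.2 kcal/mol, that span's farthest reach from its median; what the margin covers is the shift's spread among the counted steps, not the error of either level. This step by the rule: -18.5 kcal/mol less 9.6 kcal/mol comes to -28.1 kcal/mol, where B3LYP-D3(BJ)/def2-SVP gives -27.5 kcal/mol; 0.6 kcal/mol apart, inside the margin. The def2-SVP basis is too small for the bonds of oxidised sulfur. With the geometries unchanged, a better level, ωB97M-V/def2-TZVP, gives this step a reaction energy of -21.8 kcal/mol.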